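`O=C(C(F)(F)F)[C:8]1=[CH:9][CH:13]=[CH:3][CH2:4][CH2:12]1.N#C/[CH:7]=[CH:1]\C#N`

H4-C7 and H12-C1 have to be made, and H4-C4 and C12-H12 have to be broken, in `O=C(C(F)(F)F)[C:8]1=[CH:9][CH:13]=[CH:3][CH2:4][CH2:12]1.N#C/[CH:7]=[CH:1]\C#N>>O=C(C(F)(F)F)[c:8]1[cH:9][cH:13][cH:3][cH:4][cH:12]1.N#C[CH2:7][CH2:1]C#N`. As drawn, from left to right, this step is a transfer of two hydrogens from a dihydroarene to an alkene, drawn as one step.

Which molecule gives up the hydrogens? The dihydroarene `O=C([C:8]1=[CH:9][CH:13]=[CH:3][CH2:4][CH2:12]1)C(F)(F)F` is a six-membered carbon ring with the atoms C8, C9, C13, C3, C4 and C12 in that order. C8-C9 and C13-C3 are its two double bonds, joined through the single bond C9-C13. C4 and C12 are neighbouring methylene carbons of the ring. H4 is one of the two hydrogens on C4, and H12 is one of the two on C12.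

What else sits on that ring? C8 carries a trifluoroacetyl group: a ketone carbonyl whose carbon also bears the trifluoromethyl group. C8 is bonded to C12, so this group stands next to one of the two methylene carbons. C9, C13 and C3 each bear one hydrogen.

Which molecule takes the hydrogens up? The alkene `N#C/[CH:7]=[CH:1]\C#N` has the double bond C7-C1. C7 and C1 each bear one hydrogen and one cyano group, and the two cyano groups are drawn cis. H4 goes to C7, and H12 goes to C1.

What is new in the products? `O=C([c:8]1[cH:9][cH:13][cH:3][cH:4][cH:12]1)C(F)(F)F` has a benzene ring, with C4 and C12 now bearing one hydrogen each and C8 still bearing the trifluoroacetyl group. In `N#C[CH2:7][CH2:1]C#N`, C7-C1 is a single bond, and C7 and C1 each bear two hydrogens and one cyano group.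

Electronic energies in the gas phase, barriers from the separated molecules; both levels on geometries from B3LYP-D3(BJ)/def2-SVP. Between B3LYP-D3(BJ)/def2-SVP and ωB97M-V/def2-TZVP this step's barrier moves by +10.8 kcal/mol: from 19.1 kcal/mol to 29.9 kcal/mol. For that change the class's median is +11.4 kcal/mol over 32 steps computed alike; eight of ten lie between +10.8 kcal/mol and +11.9 kcal/mol; this step lies at the lower edge of that span. Add the class's median to a barrier at B3LYP-D3(BJ)/def2-SVP: in eight of ten or more of these steps the sum lay within 0.6 kcal/mol of the barrier at ωB97M-V/def2-TZVP; on a next step of the class allow for as much. On this step itself 19.1 kcal/mol with the median added gives 30.5 kcal/mol, 0.6 kcal/mol from the 29.9 kcal/mol at ωB97M-V/def2-TZVP: within that allowance; taken as it is, the barrier at B3LYP-D3(BJ)/def2-SVP misses that at ωB97M-V/def2-TZVP by 10.8 kcal/mol; this step is one of the 32 steps counted.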